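Which bonds have to be made and which have to be broken in `[BH3-:3][NH3+:1].N#Cc1cccc([CH:6]=[O:8])c1>>[BH2:3][NH2:1].N#Cc1cccc([CH2:6][OH:8])c1`? As drawn, from left to right, this step is a transfer of two hydrogens from an amine borane to a carbonyl group. Two bonds form: H1-O8 and H3-C6. Two bonds break: H1-N1 and B3-H3. And C6-O8, drawn as a double bond on the left, drops to a single bond.

What are the two molecules? The first is ammonia borane, `[BH3-:3][NH3+:1]`: B3 and N1 are joined by a single bond, and each of these atoms carries three hydrogens. H3 is one of the three on B3, and H1 is one of the three on N1. As drawn, B3 has a formal negative charge and N1 a formal positive charge.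

The second molecule is `N#Cc1cccc([CH:6]=[O:8])c1`, a six-membered benzene ring with two substituents, a cyano group and a formyl group, and one ring carbon lies between the two ring positions that bear them. The formyl group holds the reacting atoms C6 and O8. What sits at C6? One hydrogen, a ring carbon and O8. And at O8? O8 has C6 as its one neighbour and bears no hydrogen. None of the atoms of the cyano group carries a label: it stands outside the list of changing bonds.

On the right, `N#Cc1cccc([CH2:6][OH:8])c1` has a hydroxymethyl group on the ring: C6 now bears two hydrogens, the former H3 among them, and O8 bears the former H1. In `[BH2:3][NH2:1]`, B3 and N1 bear two hydrogens each and no formal charge, and B3-N1 is drawn as a single bond here too.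

Gas phase, electronic energies, barriers from the complex of the two partners; the geometries come from B3LYP-D3(BJ)/def2-SVP. From the separated molecules this step's barrier at B3LYP-D3(BJ)/def2-SVP reads -0.2 kcal/mol: the minus sign means that the saddle point lies below them; they first bind to a complex 12.3 kcal/mol below them, and from that complex the barriers here are counted. Keep basis-set superposition in mind: with a double-zeta basis, partners that sit close use each other's basis functions, so the complex and the saddle point both come out a few kcal/mol too low relative to the separated molecules. This step's barrier is 12.1 kcal/mol at B3LYP-D3(BJ)/def2-SVP and 13.0 kcal/mol at B3LYP-D3(BJ)/def2-TZVP: it moves by +0.9 kcal/mol. Over 155 steps of the class, computed alike, that change has a median of +1.4 kcal/mol; its middle eight tenths run from +0.7 kcal/mol to +1.9 kcal/mol: this step lies inside that span. For a next step of this class computed alike: add the class's median to the barrier at B3LYP-D3(BJ)/def2-SVP and allow for 0.7 kcal/mol: in eight of ten or more of these steps the sum lay that near the barrier at B3LYP-D3(BJ)/def2-TZVP. For this step too the sum came within the allowance: 13.5 kcal/mol, 0.5 kcal/mol from its barrier at B3LYP-D3(BJ)/def2-TZVP; taken as it is, the barrier at B3LYP-D3(BJ)/def2-SVP misses that at B3LYP-D3(BJ)/def2-TZVP by 0.9 kcal/mol; this step is one of the 155 steps counted.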